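`COc1cccc(C[C:9]#[CH:4])c1.C[S:3][OH:6]`

Two bonds have to be made, C4-H6 and C9-S3, and one has to be broken, O6-H6, in `COc1cccc(C[C:9]#[CH:4])c1.C[S:3][OH:6]>>COc1cccc(C[C:9](=[CH2:4])[S@@:3](C)=[O:6])c1`. The step drawn here, read from left to right, is a syn addition of a sulfenic acid to an alkyne over five centres, giving the vinyl sulfoxide. In the drawn product, the former H6 is bonded to the terminal carbon C4, and the sulfur S3 is bonded to C9, the carbon that carries the methylene link to the benzene ring. O6 stays bonded to S3, and the single bond S3-O6 becomes a double bond as drawn. The triple bond C4-C9 becomes a double bond. The methoxy group and the benzene ring take no part in the bond changes as drawn.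

In the calculation, the saddle point of this step and the minima on both sides were optimised at B3LYP-D3(BJ)/def2-SVP. Every other level named below is a single point on these geometries. Energies are given in electronic energy at B3LYP-D3(BJ)/def2-SVP in the gas phase, unless something else is named, and a barrier is counted from the separated molecules. How high is the saddle point at this geometry's own level? In which direction, and by how much, does each other level differ from it?

The first single point changes the basis set alone: with B3LYP-D3(BJ)/def2-SVP as the reference, B3LYP-D3(BJ)/def2-TZVP//B3LYP-D3(BJ)/def2-SVP gives a barrier, counted from the separated molecules, that is 2.5 kcal/mol higher, in electronic energy in the gas phase. Two further levels change functional and basis set at once. For the next of them, with B3LYP-D3(BJ)/def2-SVP as the reference, M06-2X/6-31G(d)//B3LYP-D3(BJ)/def2-SVP gives a barrier, counted from the separated molecules, that is 5.6 kcal/mol higher, in electronic energy in the gas phase. For the other, with B3LYP-D3(BJ)/def2-SVP as the reference, ωB97X-D/6-311+G(d,p)//B3LYP-D3(BJ)/def2-SVP gives a barrier, counted from the separated molecules, that is 9.1 kcal/mol higher, in electronic energy in the gas phase. A final level keeps the basis set of the geometry's level and changes the functional: with B3LYP-D3(BJ)/def2-SVP as the reference, PBE0-D3(BJ)/def2-SVP//B3LYP-D3(BJ)/def2-SVP gives a barrier, counted from the separated molecules, that is 2.5 kcal/mol lower, in electronic energy in the gas phase.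

What, then, are the barriers themselves? The reference is a barrier of 2.9 kcal/mol above the separated molecules, in electronic energy at B3LYP-D3(BJ)/def2-SVP in the gas phase. In the same order of levels, the first single point gives a barrier of 5.4 kcal/mol above the separated molecules, in electronic energy at B3LYP-D3(BJ)/def2-TZVP//B3LYP-D3(BJ)/def2-SVP in the gas phase. Next comes a barrier of 8.5 kcal/mol above the separated molecules, in electronic energy at M06-2X/6-31G(d)//B3LYP-D3(BJ)/def2-SVP in the gas phase. The third entry is a barrier of 12.0 kcal/mol above the separated molecules, in electronic energy at ωB97X-D/6-311+G(d,p)//B3LYP-D3(BJ)/def2-SVP in the gas phase. The remaining level carries two figures, one for each starting point.  These are a barrier of 0.4 kcal/mol above the separated molecules, in electronic energy at PBE0-D3(BJ)/def2-SVP//B3LYP-D3(BJ)/def2-SVP in the gas phase and a barrier of 11.7 kcal/mol above the complex of the two partners, in electronic energy at PBE0-D3(BJ)/def2-SVP//B3LYP-D3(BJ)/def2-SVP in the gas phase. One caution: in a basis of this size each partner borrows the other's basis functions once the two are close, which lowers the complex and the transition state by a few kcal/mol against the separated molecules (basis-set superposition).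

What remains is the energy of the whole step, from the separated reactants to the vinyl sulfoxide. The reference here is a reaction energy of -29.8 kcal/mol between the separate, relaxed molecules of the two sides, in electronic energy at B3LYP-D3(BJ)/def2-SVP in the gas phase. The change of basis set alone gives a reaction energy of -34.3 kcal/mol between the separate, relaxed molecules of the two sides, in electronic energy at B3LYP-D3(BJ)/def2-TZVP//B3LYP-D3(BJ)/def2-SVP in the gas phase. The next entry is a reaction energy of -28.3 kcal/mol between the separate, relaxed molecules of the two sides, in electronic energy at M06-2X/6-31G(d)//B3LYP-D3(BJ)/def2-SVP in the gas phase. After it comes a reaction energy of -25.5 kcal/mol between the separate, relaxed molecules of the two sides, in electronic energy at ωB97X-D/6-311+G(d,p)//B3LYP-D3(BJ)/def2-SVP in the gas phase. The final entry is a reaction energy of -33.8 kcal/mol between the separate, relaxed molecules of the two sides, in electronic energy at PBE0-D3(BJ)/def2-SVP//B3LYP-D3(BJ)/def2-SVP in the gas phase. Outside that comparison, ωB97M-V/def2-TZVP, which benchmarks usually find more accurate, gives this step a barrier of 9.4 kcal/mol above the separated molecules and a reaction energy of -32.6 kcal/mol on the same geometries.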